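My two alkynes differ in one group on their chain: does that touch the barrier when each meets the same sulfur partner?

Start with that one change. Both reactions begin from `CC(C)/C=[S+]/[O-]`. The first member runs as `CC(C)/[CH:7]=[S+:8]/[O-:3].COC(=O)CC[C:1]#[CH:9]>>COC(=O)CC[C:1]1=[CH:9][O:3][S:8][C@@H:7]1C(C)C` and the second as `CC(C)/[CH:7]=[S+:8]/[O-:3].c1cncc(C[C:1]#[CH:9])c1>>CC(C)[C@H:7]1[S:8][O:3][CH:9]=[C:1]1Cc1cccnc1`. In each alkyne the terminal carbon C9 carries a hydrogen, and the inner carbon C1 carries a methylene group. On that methylene sits the one thing that differs: the (methoxycarbonyl)methyl group in one member, the 3-pyridyl group in the other.

Now read the drawn reaction. Two bonds form, C7-C1 and O3-C9, and a ring of five atoms closes through C1, C9, O3, S8 and C7. C7-S8 drops to a single bond, and C1-C9 drops from a triple to a double bond. The varied group stands one methylene away from C1, outside that ring.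

Two things are open, then. Does a group at that distance touch the barrier at all, and in which direction? And does it touch one new bond while leaving the other alone?

Energies are given in electronic energy at ωB97M-V/def2-TZVP//B3LYP-D3(BJ)/def2-SVP in the gas phase, unless something else is named, and a barrier is counted from the separated molecules. Take the barrier itself. In the calculation, going from the (methoxycarbonyl)methyl member to the 3-pyridyl member lowers the barrier in electronic energy above the separated molecules at ωB97M-V/def2-TZVP//B3LYP-D3(BJ)/def2-SVP in the gas phase by 1.3 kcal/mol, from 23.0 kcal/mol to 21.7 kcal/mol.

Next come the transition states, one member at a time. Charges are IAO charges and bond orders are Wiberg bond orders in the IAO basis, at B3LYP-D3(BJ)/def2-SVP. The group hangs on the C1 side of the alkyne. The bond to ask about is C7-C1, and then O3-C9: has the change pulled one of them forward? C7-C1 and O3-C9 are about equally far along at the transition state of the (methoxycarbonyl)methyl member. Turning to the pyridine side, C7-C1 and O3-C9 are about equally far along at the transition state of the 3-pyridyl member.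

Where on the path do the two saddle points stand? The transition state is early in both members.

What about the charges on the reacting atoms and the evenness of the bond changes? Here the two members are about the same in the mean share of their change in bond order that the two forming bonds have made, the charge on C7, the charge on O3, the charge on C1, the charge on C9 and the synchronicity, all at the transition state.

Where the step ends is a separate question. For the finished ring, the reaction energy in electronic energy between the separate, relaxed molecules of the two sides at ωB97M-V/def2-TZVP//B3LYP-D3(BJ)/def2-SVP in the gas phase for the 3-pyridyl member, -53.8 kcal/mol, is lower than that for the (methoxycarbonyl)methyl member, -52.6 kcal/mol.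

The two barriers can also be read at the level that supplied the geometries: the barrier in electronic energy above the separated molecules at B3LYP-D3(BJ)/def2-SVP in the gas phase for the (methoxycarbonyl)methyl member, 12.2 kcal/mol, is higher than that for the 3-pyridyl member, 10.6 kcal/mol.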